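`CC(=O)[N-:9]/[N+:8](C)=[N:2]/C.C[C:4]#[C:5]C`

The bonds that change here run between the labelled atoms N2, N8, N9, C4 and C5: `CC(=O)[N-:9]/[N+:8](C)=[N:2]/C.C[C:4]#[C:5]C>>CC(=O)[N:9]1[N:8](C)[N:2](C)[C:4](C)=[C:5]1C`. As drawn, from left to right, this step is a 1,3-dipolar cycloaddition of an azimine to an alkyne.

The azimine `C/[N:2]=[N+:8](\C)[N-:9]C(C)=O` is an open chain of three nitrogens, N9, N8 and N2. N9, at one end of the chain, carries the formal negative charge and an acetyl group, whose carbonyl carbon stands directly on that nitrogen. N8, the middle nitrogen, carries the formal positive charge and a methyl group. N2, at the other end, carries a methyl group and is double-bonded to N8, and N8-N9 is drawn as a single bond. The alkyne `C[C:4]#[C:5]C` is a chain of four carbons and is symmetrical as drawn: C4 and C5 are joined by the triple bond, and each bears one methyl group and nothing else. Neither C4 nor C5 carries a hydrogen.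

The two end nitrogens of the azimine are the atoms that meet the alkyne. N2 takes up C4, and the new bond N2-C4 forms. N9 takes up C5, and the new bond N9-C5 forms. The double bond N2-N8 drops to a single bond. The triple bond C4-C5 drops to a double bond. N8-N9 is drawn as a single bond on both sides of the arrow.

The product `CC(=O)[N:9]1[C:5](C)=[C:4](C)[N:2](C)[N:8]1C` has a new five-membered ring of three nitrogens and two carbons, closed by N2-C4 and N9-C5. Each ring nitrogen now has three single bonds, and no formal charge remains on any atom.

Counted from the separated molecules; in this class two molecules meet at the saddle point; all at B3LYP-D3(BJ)/def2-SVP in the gas phase, the geometries and harmonic frequencies too. The energy that vibrations keep at absolute zero, the zero-point energy, differs between starting point and saddle point: that difference is added. The barrier goes from 7.2 kcal/mol in electronic energy to 8.9 kcal/mol with zero-point energy: by +1.7 kcal/mol. In the 338 reactions counted for this class the median correction is +1.0 kcal/mol, four in five from +0.7 kcal/mol to +1.3 kcal/mol. For a further reaction of the class: its electronic barrier plus 1.0 kcal/mol, margin 0.3 kcal/mol: enough in at least four of five counted reactions. Here: 7.2 kcal/mol plus 1.0 kcal/mol makes 8.2 kcal/mol, against 8.9 kcal/mol computed: 0.7 kcal/mol apart, outside the margin.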